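Notes to self on this pair of paths. Read the two molecules as drawn. `C[N-:7][N+:4]#[C:5]c1ccc(F)cc1` is a chain of three heavy atoms, N7, N4 and C5: N7 carries a methyl group and the formal negative charge, N4 the formal positive charge, and C5 a fluorinated phenyl ring. `C/[CH:2]=[CH:1]\C=O` has a double bond between C1 and C2: C1 carries the formyl group, C2 a methyl group, and the two groups are drawn cis. All four atoms that must find a new partner carry a substituent: methyl on N7 and on C2, the aryl ring on C5, the formyl group on C1.

The chain has two ends and the double bond has two ends, so there are two ways to join them. `C[N-:7][N+:4]#[C:5]c1ccc(F)cc1.C/[CH:2]=[CH:1]\C=O>>C[N:7]1[N:4]=[C:5](c2ccc(F)cc2)[C@H:1](C=O)[C@@H:2]1C` is the formyl-bearing carbon at carbon path: C5-C1 forms and N7-C2 forms. The ring that closes has five atoms, N7, N4, C5, C1 and C2, with the formyl-bearing carbon next to C5 and the methyl-bearing carbon next to N7. `C[N-:7][N+:4]#[C:5]c1ccc(F)cc1.C/[CH:2]=[CH:1]\C=O>>C[N:7]1[N:4]=[C:5](c2ccc(F)cc2)[C@@H:2](C)[C@H:1]1C=O` is the formyl-bearing carbon at nitrogen path: C5-C2 forms and N7-C1 forms. Its ring holds the five atoms in another order, now with the formyl-bearing carbon next to N7 and the methyl-bearing carbon next to C5. On both paths two bonds form, C1-C2 drops to a single bond, and the products are drawn with a double bond between N4 and C5.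

The forecaster reasoned that the highest filled orbital of the chain would be concentrated on C5, and that N7 would be the less nucleophilic end. It reasoned that the accepting orbital of the aldehyde would lean toward C2. The forecaster argued that C5 with C2 and N7 with C1 would be the matched pairing. The forecaster thought that the aryl group meeting the methyl-bearing C2 would trim this preference and would not overturn it. The forecaster expected that the formyl-bearing carbon at nitrogen path would have the lower barrier, and that a definite gap would separate it from the other path.

A note on the energies: unless something else is named, barriers are counted from the separated molecules and given in electronic energy, in the gas phase, at ωB97M-V/def2-TZVP//B3LYP-D3(BJ)/def2-SVP. The blind forecast that the formyl-bearing carbon at nitrogen path would have the lower barrier does not hold: the barrier in electronic energy above the separated molecules at ωB97M-V/def2-TZVP//B3LYP-D3(BJ)/def2-SVP in the gas phase on the formyl-bearing carbon at nitrogen path, 0.8 kcal/mol, is higher than that on the formyl-bearing carbon at carbon path, -0.3 kcal/mol. For the size of the margin, the blind forecast of 2.5 kcal/mol for the gap by which the formyl-bearing carbon at nitrogen path would lie below the other, both barriers taken in electronic energy above the separated molecules at ωB97M-V/def2-TZVP//B3LYP-D3(BJ)/def2-SVP in the gas phase, came out 3.6 kcal/mol too large.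

What do the saddle points look like? At each one the reacting atoms form a ring of five atoms, and the formyl group is s-trans. Following each path to its saddle point, the optimised structures show C5-C1 at 2.49 Å and N7-C2 at 2.22 Å at the transition state of the formyl-bearing carbon at carbon path and C5-C2 at 2.27 Å and N7-C1 at 2.49 Å at the transition state of the formyl-bearing carbon at nitrogen path.

Now the barriers side by side, as the calculation has them: the barrier in electronic energy above the separated molecules at ωB97M-V/def2-TZVP//B3LYP-D3(BJ)/def2-SVP in the gas phase of the formyl-bearing carbon at nitrogen path lies 1.1 kcal/mol above that of the formyl-bearing carbon at carbon path. The formyl-bearing carbon at carbon path is favoured over the formyl-bearing carbon at nitrogen path, of the paths computed.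

Next the charges at the two saddle points, with one note for them: by bond order is meant the Wiberg bond order in the IAO basis, by charge the IAO charge, at B3LYP-D3(BJ)/def2-SVP. The transition state is early in both paths. Start with the two ends of the chain: the charge on N7 at the transition state of the formyl-bearing carbon at carbon path, -0.21 e, is more negative than that at the transition state of the formyl-bearing carbon at nitrogen path, -0.17 e. The other end gives a second contrast: the charge on C5 at the transition state of the formyl-bearing carbon at nitrogen path, 0.01 e, is more negative than that at the transition state of the formyl-bearing carbon at carbon path, 0.04 e. On the alkene carbons the structure has a charge of -0.24 e on C1 at the transition state of the formyl-bearing carbon at carbon path, beside a charge of -0.07 e on C2. The rival saddle point has a charge of -0.20 e on C1 at the transition state of the formyl-bearing carbon at nitrogen path, beside a charge of -0.10 e on C2.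

At the product end, the reaction energy in electronic energy between the separate, relaxed molecules of the two sides at ωB97M-V/def2-TZVP//B3LYP-D3(BJ)/def2-SVP in the gas phase on the formyl-bearing carbon at nitrogen path, -69.5 kcal/mol, is higher than that on the formyl-bearing carbon at carbon path, -70.8 kcal/mol. For the two barriers from the geometry step, the barrier in electronic energy above the separated molecules at B3LYP-D3(BJ)/def2-SVP in the gas phase on the formyl-bearing carbon at carbon path, -3.6 kcal/mol, and that on the formyl-bearing carbon at nitrogen path, -2.8 kcal/mol, are about the same.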